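`CC[c:6]1o[cH:9][c:8](N)[cH:3]1`

For my notes, what the drawing puts on the reacting atoms: an ethyl group on C6, an amino group on C8, and one hydrogen each on C3 and C9, in `CC[c:6]1o[cH:9][c:8](N)[cH:3]1>>CC[C:6]12O[CH:9]1[C:8](N)=[CH:3]2`. Sorted by what happens to the bonds, this step stands with steps that start from one molecule, from a public data set, recomputed alike, in which likewise a carbon-carbon bond forms, an aromatic carbon-carbon bond becomes a double bond, two aromatic carbon-carbon bonds become single bonds and two aromatic carbon-oxygen bonds become single bonds. For the class it counts which bonds change and which of them share an atom, nothing else in the molecule; no member has more than 10 non-hydrogen atoms. The reactant is a furan, a five-membered ring that runs through the ring oxygen, C9, C8, C3 and C6 in that order. C6 and C9 are the two carbons bonded to the oxygen; C8 is the ring carbon next to C9, and C3 lies between C8 and C6. Product and reactant are isomers. C6-C9 forms across the ring, joining the two carbons that flank the oxygen. C6-C3 drops to a single bond. C8-C9 drops to a single bond. C8-C3 rises to a double bond. The product is a bicycle: a three-membered ring of C6, C9 and the oxygen shares its C6-C9 edge with a four-membered carbon ring of C6, C9, C8 and C3. C6 now bears the ethyl group, the oxygen, C3 and C9; C9 bears its hydrogen, the oxygen, C6 and C8. The amino group stands on one carbon of the new double bond, and C3, the other end of it, bears its hydrogen. The geometries come from B3LYP-D3(BJ)/def2-SVP; the barriers, electronic energies in the gas phase, count from the minimum at the reactant end of the path. This step's barrier is 92.0 kcal/mol at B3LYP-D3(BJ)/def2-SVP and 89.8 kcal/mol at ωB97M-V/def2-TZVP: it moves by -2.2 kcal/mol. Its class, 61 steps computed alike, has a median of -2.3 kcal/mol for that change, with eight of ten from -3.2 kcal/mol to -1.2 kcal/mol: this step lies inside that span. For a next step of this class computed alike, add the class's median to its barrier at B3LYP-D3(BJ)/def2-SVP and allow 1.1 kcal/mol either way for the barrier at ωB97M-V/def2-TZVP: it held in eight of ten or more of these steps. With nothing added this step's barriers at B3LYP-D3(BJ)/def2-SVP and at ωB97M-V/def2-TZVP lie 2.2 kcal/mol apart; the class's median added gives a sum of 89.7 kcal/mol, 0.1 kcal/mol away: within the allowance. The 61 steps counted include this step.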